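`C=C/[CH:9]=[CH:8]\[CH:4]=[CH:6]/[CH2:7]C1CCC1>>C=C[CH2:9]/[CH:8]=[CH:4]\[CH:6]=[CH:7]\C1CCC1`

`C=C/[CH:9]=[CH:8]\[CH:4]=[CH:6]/[CH2:7]COC(C)=O>>C=C[CH2:9]/[CH:8]=[CH:4]\[CH:6]=[CH:7]\COC(C)=O`

Read from left to right, both reactions drawn here are of one class: each is a [1,5]-sigmatropic hydrogen shift.

Single change between the two: the group on C7, a cyclobutyl ring in the cyclobutyl member and an acetoxymethyl group in the acetoxymethyl member. Everything else in the drawing is identical. The cyclobutyl group is a saturated ring of four carbons, joined through one ring carbon. The acetoxymethyl group is a methylene carrying the single-bonded oxygen of an acetate ester.

Each reactant is an open-chain triene. Reading along the chain: a vinyl end, then C9, C8, C4, C6 and C7, with double bonds at C8-C9 and C4-C6, and C7 a saturated carbon bearing H7, a second hydrogen and the group. The bond changes are the same in both members: H7-C7 breaks and H7-C9 forms. In the same step, C7-C6 rises to a double bond, C4-C8 rises to a double bond, C6-C4 drops to a single bond, and C8-C9 drops to a single bond.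

The changed group sits directly on C7, the atom whose bond to H7 breaks. C9, which takes up H7, lies at the other end of the stretch C7, C6, C4, C8, C9. Each product holds a conjugated diene running from C8 to C7, with the group still on C7. C9 is now a methylene linking that diene to the vinyl end.

The zero of both barriers is the reactant at its lowest located minimum; every barrier below is computed at B3LYP-D3(BJ)/def2-SVP in the gas phase; gaps of 1.0 kcal/mol or less are left uncalled; the geometries come from B3LYP-D3(BJ)/def2-SVP for both kinds of energy, the harmonic frequencies from the same level; for the free energies every molecule counts as an ideal gas at 1 atm and 298.15 K.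

The barriers in electronic energy are 39.7 kcal/mol for the cyclobutyl member and 40.9 kcal/mol for the acetoxymethyl member, a gap of 1.2 kcal/mol with the cyclobutyl member as the lower.

The cyclobutyl member comes to a barrier of 37.6 kcal/mol in free energy, the acetoxymethyl member to one of 38.0 kcal/mol, a gap of 0.4 kcal/mol: too close to call.

The cyclobutyl member's barrier moves by -2.1 kcal/mol from electronic energy to free energy, the acetoxymethyl member's by -2.9 kcal/mol; with its sign, as the acetoxymethyl member's barrier less the cyclobutyl member's, the gap reads +1.2 kcal/mol and then +0.4 kcal/mol: a move of 0.8 kcal/mol.

With 243 pairs of 139 reactions of this class counted, the same change of the kind of energy moves a barrier by 1.7 kcal/mol in the median and a pair's gap by 0.3 kcal/mol, sizes without sign; eight of ten gaps move by 0.7 kcal/mol or less; the order that is called in electronic energy, in 113 pairs, stands in free energy in 102, is turned round in none and is too close to call in 11; this pair is among those counted.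

Turning to a further pair of the class, the gap in free energy is estimated as the gap in electronic energy, plus or minus 0.7 kcal/mol in eight cases of ten; a single barrier is another matter: its median move, 1.7 kcal/mol, is at least twice the gap's, 0.3 kcal/mol; these numbers leave aside how near the harmonic treatment comes to the truth.

Here the gap moves by 0.8 kcal/mol, which is beyond the allowance of 0.7 kcal/mol; the order of the two is called in electronic energy and too close to call in free energy.

How often such an estimate holds was counted on some computed cases of the class; for further cases it may hold less often.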